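Let us put the step on the board and read it slowly: `O=[C:9]1[CH:1]=[C:4](c2ccccc2)[C@H:2]1C1OCCO1>>O=[C:9]=[CH:1]/[C:4](c1ccccc1)=[CH:2]/C1OCCO1`. The left-hand structure holds a four-membered ring with a carbonyl group in it. Now the labels. C9 is the carbonyl carbon, and its ring neighbours are C1 and C2. C1 carries one hydrogen and is joined to C4 by the ring's double bond. C4 carries the phenyl group. C2 carries one hydrogen and the dioxolane ring, and it is the stereocentre of the drawing. So the two atoms of the bond we are about to lose are the carbonyl carbon and the carbon with the dioxolane ring on it.

Across the arrow, C9-C2 breaks. C9-C1 rises to a double bond, C4-C2 rises to a double bond, and C1-C4 drops to a single bond. On the right-hand side C9 sits between the oxygen and C1 in an open chain, the phenyl group is still on C4 and the dioxolane ring is still on C2. As drawn, from left to right, this step is an electrocyclic ring opening of a cyclobutenone to a vinylketene.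

Before we walk along the path, we agree on terms. For the energies, barriers are counted from the minimum at the reactant end of the path; unless something else is named they are given in electronic energy, in the gas phase, at B3LYP-D3(BJ)/def2-SVP. For the bonds, by bond order is meant the Wiberg bond order in the IAO basis, by charge the IAO charge. The path runs in one stage.

Our eye stays on C9-C2, the bond that breaks in the drawing. What length and bond order does it have on the way up the path? 26% into the stretch of the path in which the bonds change, the electronic energy at B3LYP-D3(BJ)/def2-SVP in the gas phase stands at 19.2 kcal/mol above the minimum at the reactant end of the path; C9-C2 is 1.85 Å long (bond order 0.73).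

Next we ask about the top of the path. Where does the transition state lie? The transition state lies at 56% of the stretch of the path in which the bonds change. How far have the bond changes come there? Judged by how far the bond changes have come, the transition state is central. How long is C9-C2 at that point, and what is its bond order? 56% into the stretch of the path in which the bonds change, the electronic energy at B3LYP-D3(BJ)/def2-SVP in the gas phase stands at 26.6 kcal/mol above the minimum at the reactant end of the path; C9-C2 is 2.13 Å long (bond order 0.41). How high is the saddle point? The calculation gives a barrier of 26.6 kcal/mol in electronic energy above the minimum at the reactant end of the path at B3LYP-D3(BJ)/def2-SVP in the gas phase. Right beside it we write a barrier of 28.6 kcal/mol in electronic energy above the minimum at the reactant end of the path at ωB97M-V/def2-TZVP//B3LYP-D3(BJ)/def2-SVP in the gas phase.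

Beyond the saddle point we return to C9-C2. What remains of that bond at our next point on the path? 99% into the stretch of the path in which the bonds change, the electronic energy at B3LYP-D3(BJ)/def2-SVP in the gas phase stands at 18.1 kcal/mol above the minimum at the reactant end of the path; C9-C2 is 2.50 Å long (bond order 0.10). At 99% of that stretch the path is not yet at its end: the energy there lies 11.7 kcal/mol above the minimum at the product end of the path. The step comes out with a reaction energy of 6.4 kcal/mol in electronic energy between the minima at the two ends of the path at B3LYP-D3(BJ)/def2-SVP in the gas phase.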